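I start with the drawing. `O=[C:4]=[C:9](F)F.FC(F)(F)[C:5]#[C:6]C1OCCO1>>O=[C:4]1[C:9](F)(F)[C:6](C2OCCO2)=[C:5]1C(F)(F)F` On the first partner, C9 carries two fluorines. C4 carries the oxygen. C9 and C4 share a double bond. C4 has two neighbours, the oxygen and C9. On the second partner, C5 bears the trifluoromethyl group, three fluorines on one carbon. C6 bears a five-membered ring with two oxygens in it. That ring joins C6 through its carbon between the two oxygens. C5 and C6 share a triple bond. Neither C5 nor C6 holds a hydrogen.

Now the right side. I check each pair of atoms. C9-C6 forms. C4-C5 forms. That makes two new bonds. C9-C4 is a single bond on the right, and C5-C6 is a double bond there. The product holds a four-membered ring. C4 keeps its oxygen, C9 keeps both fluorines, and C5 and C6 keep their groups. I commit to that reading.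

As drawn, from left to right, this step is a [2+2] cycloaddition of a ketene with an alkyne to a cyclobutenone.

Two bonds have to form, and I want to follow them along the path. So I fix my terms first. By bond order is meant the Wiberg bond order in the IAO basis. Unless the sentence names something else, read every energy as electronic energy at B3LYP-D3(BJ)/def2-SVP in the gas phase and every barrier as measured from the complex of the two partners.

Where does the transition state lie? The transition state lies at 13% of the stretch of the path in which the bonds change. How high is it? The calculation finds a barrier of 11.1 kcal/mol in electronic energy above the complex of the two partners at B3LYP-D3(BJ)/def2-SVP in the gas phase. Recomputed, the same climb comes out as a barrier of 14.0 kcal/mol in electronic energy above the complex of the two partners at ωB97M-V/def2-TZVP//B3LYP-D3(BJ)/def2-SVP in the gas phase. How far have the bond changes come at that point? Judged by how far the bond changes have come at the transition state, 20% on average (under 40% early, over 60% late), the transition state is early; the per cent of the stretch says where it lies on the way, which is another measure.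

Do C4-C5 and C9-C6 change together or one after the other? Along the path C4-C5 changes before C9-C6. The path runs in two stages through a single transition state, with no minimum between them.

I look at C4 and C5 now, with C9 and C6 beside them. Once 25% of the stretch of the path in which the bonds change lies behind, the electronic energy at B3LYP-D3(BJ)/def2-SVP in the gas phase has come to 6.9 kcal/mol above the complex of the two partners; C9-C6 measures 2.77 Å (bond order 0.22), C4-C5 measures 1.59 Å (0.72).

Then C9-C6 is my bond to watch, and C4-C5 stays in view. Once 98% of that stretch lies behind, the energy has come to -31.8 kcal/mol; C9-C6 measures 1.62 Å (bond order 0.89), C4-C5 measures 1.50 Å (0.96).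

From the point at 98% of that stretch the energy has 37.0 kcal/mol yet to fall to the minimum at the product end of the path. The computed step ends with a reaction energy that comes to -68.8 kcal/mol in electronic energy between the minima at the two ends of the path at B3LYP-D3(BJ)/def2-SVP in the gas phase.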